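Let us put both reactions on the board: the phenyl member, `C[C:7](c1ccccc1)=[N+:1]=[N-:9].c1coc([C:6]#[CH:8])n1>>C[C@:7]1(c2ccccc2)[N:1]=[N:9][CH:8]=[C:6]1c1ncco1`, and the acetyl member, `CC(=O)[C:7](C)=[N+:1]=[N-:9].c1coc([C:6]#[CH:8])n1>>CC(=O)[C@@:7]1(C)[N:1]=[N:9][CH:8]=[C:6]1c1ncco1`. C7 carries a methyl group in each, and its second group is the phenyl ring in one and the acetyl group in the other. That one change sits directly on C7, an atom that gains a bond. The alkyne is the same in both, with the oxazole ring on C6 and a hydrogen on C8. Two bonds form, C7-C6 and N9-C8, and a five-membered ring closes.

The forecaster reasoned that the filled orbital at C7 would push into the empty orbital of the alkyne. It reasoned that the rate would hang on how nucleophilic C7 is and on how much stabilisation the dipole must give up. The forecaster expected the carbonyl to pull density out of C7 and to stabilise the diazo compound strongly. It expected that stabilisation to be lost on the way to the ring. The forecaster thought the phenyl ring would leave C7 comparatively electron-rich and would offer less stabilisation. It concluded that the phenyl member would have the lower barrier, and it expected the acceptor character of the carbonyl to open a clear gap.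

Unless the sentence names something else, read every energy as electronic energy at ωB97M-V/def2-TZVP on geometries from B3LYP-D3(BJ)/def2-SVP in the gas phase and every barrier as measured from the separated molecules. The blind forecast that the phenyl member would have the lower barrier holds: the barrier in electronic energy above the separated molecules at ωB97M-V/def2-TZVP//B3LYP-D3(BJ)/def2-SVP in the gas phase for the acetyl member, 14.4 kcal/mol, is higher than that for the phenyl member, 10.1 kcal/mol. As to the size of the gap, the blind forecast of 5.0 kcal/mol for the gap by which the phenyl member would lie below the other, both barriers taken in electronic energy above the separated molecules at ωB97M-V/def2-TZVP//B3LYP-D3(BJ)/def2-SVP in the gas phase, came out 0.7 kcal/mol too large, which counts as a hit. Put as one step between the members, the barrier in electronic energy above the separated molecules at ωB97M-V/def2-TZVP//B3LYP-D3(BJ)/def2-SVP in the gas phase of the acetyl member lies 4.3 kcal/mol above that of the phenyl member.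

Now we go to the transition states, where the reacting atoms form a ring of five atoms in each member. We start at C7, where the change sits. The optimised structures have lengths of 2.34 Å for C7-C6 and 2.20 Å for N9-C8 at the transition state of the phenyl member and lengths of 2.32 Å for C7-C6 and 2.11 Å for N9-C8 at the transition state of the acetyl member. Bond orders are Wiberg bond orders in the IAO basis, at B3LYP-D3(BJ)/def2-SVP. The two members are about the same in the C7-C6 distance and the mean share of their change in bond order that the two forming bonds have made, all at the transition state.

Next we look at N9-C8, at the other end of the dipole. In the calculation, N9-C8 at the transition state of the acetyl member, 2.11 Å, is shorter than that bond at the transition state of the phenyl member, 2.20 Å. Within the phenyl member, N9-C8 and C7-C6 are about equally far along at the transition state of the phenyl member. On how evenly the two forming bonds change, the synchronicity at the transition state of the phenyl member, 0.98, is larger than that at the transition state of the acetyl member, 0.91. As for the place on the path, the transition state is early in both members. For the step as a whole, the reaction energy in electronic energy between the separate, relaxed molecules of the two sides at ωB97M-V/def2-TZVP//B3LYP-D3(BJ)/def2-SVP in the gas phase for the phenyl member, -58.3 kcal/mol, is lower than that for the acetyl member, -54.3 kcal/mol.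

Does the barrier go along with the N9-C8 distance at the transition state?

In this pair the lower barrier in electronic energy above the separated molecules at ωB97M-V/def2-TZVP//B3LYP-D3(BJ)/def2-SVP in the gas phase goes with the longer N9-C8 distance at the transition state.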